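`CC(=O)N[C@@]1(C)C[C@@H:4]2[N:9]=[N:2][C@@:3]1(C)[N:7]=[N:1]2`

The bonds C3-N7 and N1-C4 have to break in `CC(=O)N[C@@]1(C)C[C@@H:4]2[N:9]=[N:2][C@@:3]1(C)[N:7]=[N:1]2>>CC(=O)N[C@@]1(C)C[CH:4]=[N:9][N:2]=[C:3]1C.[N:1]#[N:7]`, and no bond between separate atoms has to be made. The reactant is one molecule in which three links join C3 and C4. One link is the nitrogen pair N7 and N1, joined by a double bond, with N7 on C3 and N1 on C4. The second is the nitrogen pair N2 and N9, also joined by a double bond, with N2 on C3 and N9 on C4. The third is a chain of two carbon atoms: a methylene group on C4 and, on C3, a quaternary carbon that bears a methyl group and an acetamido group. C3 itself carries a methyl group, and C4 carries a hydrogen atom. The pair N7 and N1 leaves as dinitrogen, and N7-N1 rises to a triple bond. C3-N2 rises to a double bond and C4-N9 rises to a double bond, while N9-N2 drops to a single bond. The organic product is a six-membered ring with two adjacent nitrogen atoms. For this reaction's class there is a card (a summary in numbers, counted over reactions of one class), made from 49 reactions that we computed ourselves; as drawn, each is a retro-Diels-Alder loss of dinitrogen from the bridged adduct of an azine and an alkene or allene; without exception they start from the adduct of 3-methyl-1,2,4,5-tetrazine, pyridazine or a 1,2,4-triazine, and a monosubstituted alkene, an (E)-1,2-disubstituted alkene, a 1,1-disubstituted or trisubstituted alkene, or a cyclopropene; they have 14 to 17 non-hydrogen atoms in all. At ωB97M-V/def2-TZVP//B3LYP-D3(BJ)/def2-SVP in the gas phase, all energies are electronic; a barrier counts from the minimum at the reactant end of the path. Eight of ten barriers of the card lie between 9.3 kcal/mol and 12.3 kcal/mol; the median is 11.2 kcal/mol. Tried on its own members, each left out in turn, the median of the others misses the calculated barrier by 1.3 kcal/mol on the mean; 88% of these estimates lie within two kcal/mol. The estimate for this reaction is 10.9 kcal/mol: the median of the members beside it. Computed for this reaction itself, the barrier is 12.8 kcal/mol. That lies over the upper end of the span of the card's middle eight tenths. The estimate came out 1.9 kcal/mol too low, a miss larger than the card's mean error of 1.3 kcal/mol. For the two breaking bonds the card keeps two counts: one of the shorter and one of the longer in each reaction; at the saddle point, the shorter breaking bond (N1-C4 here) measures 1.77 Å to 1.82 Å in eight of ten of the card's reactions, 1.80 Å by the card's estimate and 1.80 Å in the calculation; the longer breaking bond (C3-N7 here) measures 1.81 Å to 1.86 Å in eight of ten of the card's reactions, 1.83 Å by the card's estimate and 1.84 Å in the calculation.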